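The bonds that have to be broken in `C[C@@H:6]1[CH:3]=[C:1](c2ncco2)[CH2:8][C:4]1=[O:7]>>C/[CH:6]=[CH:3]/[C:1](c1ncco1)=[CH2:8].[C-:4]#[O+:7]` are C6-C4 and C8-C4. Both end at C4, the carbonyl carbon, and these two are the ring bonds that C4 holds.

As drawn, from left to right, this step is a cheletropic loss of carbon monoxide from a cyclic ketone to a diene.

What is the starting molecule? The ketone `C[C@@H:6]1[CH:3]=[C:1](c2ncco2)[CH2:8][C:4]1=[O:7]` is a five-membered ring of C6, C3, C1, C8 and C4. C4 carries O7 as its carbonyl oxygen. C3 and C1 are joined by the one double bond of the ring, and C8 is a methylene carbon that links C1 to C4. C6 closes the ring between C3 and C4, and it is the one stereocentre of the molecule.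

What leaves the ring? C4 and O7 go off as carbon monoxide, `[C-:4]#[O+:7]`. C4-O7 is drawn double in the ketone and triple in the small molecule, with a formal negative charge on C4 and a formal positive charge on O7.

What remains of the ring? The diene `[CH2:8]=[C:1](/[CH:3]=[CH:6]/C)c1ncco1` has an open chain of four carbons: C6, C3, C1 and C8. C6-C3 rises to a double bond, C1-C8 rises to a double bond, and C3-C1 drops to a single bond. Each of these three links already stands in the ring, and no new bond forms between atoms that were apart.

What does each reacting atom bear? C6 carries a methyl group and a hydrogen. C3 carries one hydrogen. C1 has no hydrogen: it bears an oxazole ring, joined through the ring carbon that lies between the nitrogen and the oxygen of that ring. C8 carries two hydrogens and no other group, and it becomes the methylene end of the diene. C4 has no hydrogen at all. The two bonds to be broken therefore differ as drawn: C6-C4 ends at a carbon with a methyl group, and C8-C4 ends at a methylene carbon, which stands next to the carbon with the oxazole ring. In the diene the methyl group and C1 are drawn trans across the new double bond.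

Where on its path does the saddle point of this step lie, and where does that place it among its like?

At B3LYP-D3(BJ)/def2-SVP in the gas phase: electronic energies, counted from the minimum at the reactant end of the path; a bond's progress is the share made of its change in Wiberg bond order between the path's two ends. The step has a barrier of 50.5 kcal/mol and a reaction energy of +27.4 kcal/mol. At the saddle point C6-C4 measures 2.30 Å (bond order 0.31) and C8-C4 measures 1.96 Å (bond order 0.50). On the mean the two breaking bonds have come 58% of their way at the saddle point; the 333 steps of its class computed alike show a median of 58%, eight of ten between 56% and 60%: this step lies inside that span. These steps split at their median reaction energy, +28.4 kcal/mol: the less uphill half has its saddle points at a median of 57%, the other half at 58%: in this class the two halves do not part clearly; this step is of the less uphill half. Three classes computed alike, in the order of their median reaction energies, each with that median and with the median of how far the bonds have come at its saddle points: 57 steps of the kind a 1,3-dipolar cycloaddition of an azomethine imine to an alkyne: -58.7 kcal/mol, 24%; 94 steps of the kind a six-electron ring closure of a dienylketene to a cyclohexa-2,4-dienone: -28.2 kcal/mol, 28%; this step's own class, 333 steps: +28.4 kcal/mol, 58%.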